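Which groups sit on or next to the reacting atoms of `c1ccc([CH:2]=[N+:9]=[N-:3])cc1.CC(=O)[C:7]#[CH:6]>>CC(=O)[C:7]1=[CH:6][N:3]=[N:9][C@@H:2]1c1ccccc1`? In the diazo compound `c1ccc([CH:2]=[N+:9]=[N-:3])cc1`, C2 carries a phenyl ring and one hydrogen, and its remaining neighbour is N9, which is bonded in turn to the end nitrogen N3. In the alkyne `CC(=O)[C:7]#[CH:6]`, C7 carries an acetyl group and C6 carries one hydrogen. The step drawn here, read from left to right, is a 1,3-dipolar cycloaddition of a diazo compound to an alkyne.

Where do the formal charges stand as drawn? N9 bears a positive charge and N3 a negative charge, and the alkyne bears none.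

Which new bonds link the two molecules? C2-C7 is a new bond, joining the carbon that carries the phenyl ring to the carbon that carries the acetyl group. N3-C6 is the other new bond, joining the end nitrogen to the alkyne carbon that carries the hydrogen. Two bonds form.

What happens to the bonds already present? C2-N9 drops to a single bond. C7-C6 drops from a triple to a double bond. N3-N9 is drawn as a double bond on both sides of the arrow. Every pair of atoms bonded in the reactants is still bonded in the drawn product.

What is new in the product `CC(=O)[C:7]1=[CH:6][N:3]=[N:9][C@@H:2]1c1ccccc1`? It holds a new ring of five atoms: C2, C7, C6, N3 and N9. C2 is now a saturated ring carbon bearing the phenyl ring and its hydrogen, the acetyl group and the hydrogen stand on the two ends of the ring's carbon-carbon double bond, and neither nitrogen bears a formal charge.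

Both barriers are electronic energies in the gas phase, counted from the separated molecules, on geometries from B3LYP-D3(BJ)/def2-SVP. This step's barrier is 6.0 kcal/mol at B3LYP-D3(BJ)/def2-SVP and 9.6 kcal/mol at ωB97M-V/def2-TZVP: it moves by +3.6 kcal/mol. In its class, 226 steps computed alike, the same change comes to +3.7 kcal/mol in the median and to between +2.8 kcal/mol and +6.4 kcal/mol in eight of ten: this step lies inside that span. In eight of ten or more of these steps the class's median, added to the barrier at B3LYP-D3(BJ)/def2-SVP, gave the barrier at ωB97M-V/def2-TZVP to within 2.7 kcal/mol: on a next step of the class computed alike allow for that much. On this step itself 6.0 kcal/mol with the median added gives 9.7 kcal/mol, 0.1 kcal/mol from the 9.6 kcal/mol at ωB97M-V/def2-TZVP: within that allowance.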